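`CC[C:1]#[N+:3][CH2-:9].CC[C:2]#[C:6]C>>CC[C:1]1=[N:3][CH2:9][C:2](CC)=[C:6]1C`

`CC[C:1]#[N+:3][CH2-:9].COC[C:2]#[C:6]C>>CC[C:1]1=[N:3][CH2:9][C:2](COC)=[C:6]1C`

Read from left to right, both reactions drawn here are of one class: each is a 1,3-dipolar cycloaddition of a nitrile ylide to an alkyne.

The ethyl member and the methoxymethyl member share their first molecule, `[CH2-:9][N+:3]#[C:1]CC`. In it an ethyl group sits on C1, C1 is triple-bonded to N3, which carries the formal positive charge, and N3 is joined to the methylene carbon C9, which carries the formal negative charge. The second molecule is an alkyne in each case, `C[C:6]#[C:2]CC` for the ethyl member and `C[C:6]#[C:2]COC` for the methoxymethyl member, with a methyl group on C6 of the triple bond C6-C2. In both reactions two bonds form, C1-C6 and C9-C2, and no bond breaks as drawn. C6-C2 is drawn triple in the alkyne and double in the product, and the nitrile carbon and nitrogen are drawn triple-bonded in the ylide and double-bonded in the product. The one group that is changed stands directly on C2, an atom that gains a bond: an ethyl group in one member, a methoxymethyl group in the other. In the methoxymethyl group an oxygen stands between the methylene attached to C2 and the terminal methyl. The products, `CC[C:1]1=[N:3][CH2:9][C:2](CC)=[C:6]1C` for the ethyl member and `CC[C:1]1=[N:3][CH2:9][C:2](COC)=[C:6]1C` for the methoxymethyl member, are neutral five-membered rings with one nitrogen. C9 stands there as a methylene between N3 and C2.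

Gaps of 1.0 kcal/mol or less are left uncalled; both members' barriers are counted from the separated molecules; no structure is optimised anew for the other kind of energy: geometries and harmonic frequencies are those of B3LYP-D3(BJ)/def2-SVP; the level and the medium stay the same throughout: B3LYP-D3(BJ)/def2-SVP, in the gas phase; the free energies are for 298.15 K, each molecule taken as an ideal gas at 1 atm; at the saddle point the two molecules move as one: of two molecules' translation and rotation only one molecule's is left, and the free energy counts that loss where the electronic energy does not. The ethyl member's barrier stands at 8.7 kcal/mol and the methoxymethyl member's at 6.0 kcal/mol in electronic energy, a gap of 2.7 kcal/mol with the methoxymethyl member as the lower. For the ethyl member the barrier in free energy is 21.8 kcal/mol, for the methoxymethyl member it is 19.5 kcal/mol: the two lie 2.3 kcal/mol apart, and the methoxymethyl member has the lower barrier. The barriers move by +13.1 kcal/mol for the ethyl member and by +13.5 kcal/mol for the methoxymethyl member between electronic energy and free energy: the gap (the methoxymethyl member's barrier less the ethyl member's) goes from -2.7 kcal/mol to -2.3 kcal/mol and so moves by 0.4 kcal/mol. Across 164 counted pairs of 191 reactions in this class, a single barrier moves by a median of 12.4 kcal/mol, the gap of a pair by a median of 0.5 kcal/mol, signs left aside; eight of ten gaps stay within 1.1 kcal/mol; 113 of the pairs have a gap that is called in electronic energy: in free energy the order is kept in 100 of these, turned round in 1 and too close to call in 12; this pair is among those counted. If a further pair of this class is in question, the gap in free energy is usually found within 1.1 kcal/mol of the gap in electronic energy; a single barrier is another matter: its median move, 12.4 kcal/mol, is at least twice the gap's, 0.5 kcal/mol; these numbers leave aside how near the harmonic treatment comes to the truth. The gap of this pair moves by 0.4 kcal/mol, which lies within the 1.1 kcal/mol that covers eight cases of ten; the order of the two holds, with the methoxymethyl member the lower in electronic energy as in free energy.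

How often such an estimate holds was counted on some computed cases of the class; for further cases it may hold less often.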